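`N#CC[N:5]=[N+:4]=[N-:7].C/[CH:3]=[CH:6]/C>>C[C@H:3]1[N:5](CC#N)[N:4]=[N:7][C@@H:6]1C`

`N#CC[N:5]=[N+:4]=[N-:7].C/[CH:6]=[CH:3]/[N+](=O)[O-]>>C[C@H:6]1[N:7]=[N:4][N:5](CC#N)[C@@H:3]1[N+](=O)[O-]`

Taken from left to right as drawn, the one reaction is a 1,3-dipolar cycloaddition of an azide to an alkene and so is the other.

One change separates the two: C3 carries a methyl group in the methyl member and a nitro group, bonded through its nitrogen, in the nitro member. The left-hand side of each reaction holds two molecules. One is the same azide in both members, its three nitrogens running N5, N4, N7, with a cyanomethyl group on N5. The other is an alkene with its double bond between C3 and C6, and with a methyl group on C6 in both members. The right-hand side of each reaction holds one molecule, a five-membered ring of N5, N4, N7, C6 and C3. Both reactions change the same bonds. N5-C3 and N7-C6 are new bonds on the right-hand side. N5-N4 drops to a single bond, and C3-C6 drops to a single bond. The formal charges on N4 and N7 are gone. The changed group sits on C3 on both sides, so it stands directly on an atom whose bonds change: an alkene carbon on the left, and on the right a ring carbon bonded to N5 and C6.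

A reaction energy is, for both members, the difference between the separate, relaxed molecules of the two sides, left-hand side subtracted from right-hand side; which member has the lower, that is the more negative, reaction energy is said only for differences above 1.0 kcal/mol; reactants and products keep the structures optimised at B3LYP-D3(BJ)/def2-SVP, where their harmonic frequencies are computed as well; what is compared throughout is the reaction energy at B3LYP-D3(BJ)/def2-SVP in the gas phase; free energy is meant at 298.15 K, with each molecule as an ideal gas at 1 atm; both reactions join two molecules into one; the entropy lost with the free motion of two molecules enters only the free energy, with a plus sign.

Taken in electronic energy, the reaction energy is -32.5 kcal/mol in the methyl member's case and -30.6 kcal/mol in the nitro member's, so that the methyl member lies 1.9 kcal/mol lower.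

For the reaction energy in free energy the calculation returns -15.0 kcal/mol for the methyl member and -13.8 kcal/mol for the nitro member: the methyl member is lower in reaction energy by 1.2 kcal/mol.

The nitro member's reaction energy less the methyl member's equals the energy of an exchange on paper, in which the nitro member's reaction runs forwards and the methyl member's backwards.

As the kind of energy changes, the methyl member's reaction energy shifts by +17.5 kcal/mol, the nitro member's by +16.8 kcal/mol; the difference reads +1.9 kcal/mol in electronic energy and +1.2 kcal/mol in free energy and so changes by 0.7 kcal/mol.

From 505 reactions of this class 490 pairs were formed and counted: the median shift of a reaction energy is 17.6 kcal/mol in size, the median change of a difference 0.4 kcal/mol; eight in ten differences change by 0.7 kcal/mol or less; a lower member can be named in electronic energy in 350 pairs: in free energy the same member is lower in 320, the other in 1, and the call is too close in 29; this pair was itself counted.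

Given a further pair from this class, no correction is applied: the difference in electronic energy is taken over in free energy, and eight times out of ten that misses by 0.7 kcal/mol or less; the lower member stays the lower in 320 of 350 pairs that can be ranked; the 0.4 kcal/mol of a difference compares with 17.6 kcal/mol for a reaction energy on its own: at least double; the accuracy of the harmonic treatment is not what these counts test.

In this pair the difference changes by 0.7 kcal/mol, within the rule's 0.7 kcal/mol; the ranking is the same both times: the methyl member lies lower in electronic energy and in free energy.

How often such an estimate holds was counted on some computed cases of the class; for further cases it may hold less often.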